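`CC(C)C[c:7]1[n:1][n:8][cH:4][n:9][n:5]1.C[C:2]#[CH:6]>>CC(C)C[C@@:7]12[N:1]=[N:8][C@@H:4]([N:9]=[N:5]1)[C:2](C)=[CH:6]2`

`Br[c:7]1[n:1][n:8][cH:4][n:9][n:5]1.C[C:2]#[CH:6]>>C[C:2]1=[CH:6][C@:7]2(Br)[N:1]=[N:8][C@H:4]1[N:9]=[N:5]2`

The two reactions drawn here belong to one class: read from left to right, each is a Diels-Alder reaction of an azine with an alkyne.

One group separates the two structures: C7 of the azine carries an isobutyl group, bound through its methylene carbon, in the isobutyl member and a bromine atom in the bromo member. In both members the azine is a tetrazine, a six-membered ring of four nitrogen atoms and two carbon atoms in the sequence C7, N1, N8, C4, N9, N5, and C4 bears a hydrogen atom. The alkyne in both is propyne, with the methyl group on C2 and the terminal hydrogen atom on C6. Two bonds form in each reaction, C7-C6 and C4-C2, and no bond breaks as drawn. Within the ring, C7-N1, C7-N5, N8-C4 and N9-C4 drop to single bonds, while N1-N8 and N5-N9 rise to double bonds. The triple bond C6-C2 of propyne stands as a double bond in each product. The varied group therefore sits directly on a reacting atom, C7, one end of the new bond C7-C6. Each product is a bicycle with C7 and C4 as bridgeheads, linked by three bridges of two atoms each: N1-N8, N5-N9 and C6-C2. The isobutyl group or the bromine atom stays on bridgehead C7.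

Both kinds of energy rest on the geometries computed at B3LYP-D3(BJ)/def2-SVP, and the harmonic frequencies are computed there too; every barrier below is computed at B3LYP-D3(BJ)/def2-SVP in the gas phase; either member's barrier starts from the separated molecules; no lower barrier is named where the two lie within 1.0 kcal/mol; for the free energies every molecule counts as an ideal gas at 1 atm and 298.15 K; at the saddle point the two molecules move as one: of two molecules' translation and rotation only one molecule's is left, and the free energy counts that loss where the electronic energy does not.

For the isobutyl member the barrier in electronic energy is 14.1 kcal/mol, for the bromo member it is 13.5 kcal/mol: the two lie 0.6 kcal/mol apart, too close to call.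

In free energy, the isobutyl member has a barrier of 27.8 kcal/mol and the bromo member one of 26.3 kcal/mol, a gap of 1.5 kcal/mol with the bromo member as the lower.

The change from electronic energy to free energy moves the isobutyl member's barrier by +13.7 kcal/mol and the bromo member's by +12.8 kcal/mol: the gap (the bromo member's barrier less the isobutyl member's) goes from -0.6 kcal/mol to -1.5 kcal/mol and so moves by 0.9 kcal/mol.

Among 50 counted pairs that 50 reactions of the class form, by size, the median move is 13.6 kcal/mol for a barrier and 1.3 kcal/mol for a gap, and eight gaps of ten move by 1.7 kcal/mol or less; of the 22 pairs whose gap is called in electronic energy, the order in free energy is the same in 13, the reverse in none and too close to call in 9; the count takes in this pair too.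

With a further pair of the class in view, the gap in electronic energy stands for the gap in free energy, give or take 1.7 kcal/mol in eight cases of ten; against a gap's 1.3 kcal/mol, a barrier's own median move is 13.6 kcal/mol: twice as much or more; these numbers are on the change of the kind of energy alone, not on how true the harmonic treatment is.

This pair's gap moves by 0.9 kcal/mol, within the allowance of 1.7 kcal/mol; too close to call in electronic energy, the pair's order is called in free energy: the bromo member has the lower barrier.

How often such an estimate holds was counted on some computed cases of the class; for further cases it may hold less often.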